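Look at the left side of this reaction and you see a carbonyl group held between a furan ring and a chain of three nitrogens: `O=[C:6]([N:7]=[N+:2]=[N-:8])[c:1]1ccoc1>>[N:8]#[N:2].O=[C:6]=[N:7][c:1]1ccoc1`. The step drawn here, read from left to right, is a Curtius rearrangement. What sits on C6? Three things: the carbonyl oxygen by a double bond, and the ring carbon C1 and the nitrogen N7, each by a single bond. What sits on C1? It is a ring carbon with two ring neighbours, each bearing a hydrogen, and one of these neighbours is bonded directly to the ring oxygen. The ring itself has five atoms, four carbons and one oxygen, and it carries no other substituent. And the chain? N7 is joined by a double bond to N2, and N2 by a double bond to the end atom N8; as drawn, N2 carries a formal positive charge and N8 a formal negative one. Which bonds change? Two bonds break: C1-C6, which ties the ring to the carbonyl carbon, and N7-N2, which ties the end pair of the chain to N7. One bond forms: C1-N7. C6-N7 rises to a double bond, and N2-N8 becomes a triple bond. Two products stand on the right. One is dinitrogen, made of N2 and N8, with both formal charges gone. The other is an isocyanate: the ring now bears N7 on C1, and C6 stands between N7 and the carbonyl oxygen, with a double bond to each.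

The geometries come from B3LYP-D3(BJ)/def2-SVP; the barriers, electronic energies in the gas phase, count from the reactant at its lowest located minimum. At M06-2X/def2-TZVP this step's barrier is 35.8 kcal/mol, at ωB97M-V/def2-TZVP 31.3 kcal/mol: a move by -4.5 kcal/mol. For that change the class's median is -3.8 kcal/mol over 203 steps computed alike; eight of ten lie between -4.3 kcal/mol and -3.4 kcal/mol; this step lies under the lower end of that span. In eight of ten or more of these steps the class's median, added to the barrier at M06-2X/def2-TZVP, gave the barrier at ωB97M-V/def2-TZVP to within 0.5 kcal/mol: on a next step of the class computed alike allow for that much. For this step the sum did not come within the allowance: 32.0 kcal/mol, 0.7 kcal/mol from its barrier at ωB97M-V/def2-TZVP.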